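`COC(=O)[C:8]1=[C:7](C(F)(F)F)[CH2:4][S:3](=O)(=O)[CH2:9]1>>COC(=O)[C:8]([C:7](C(F)(F)F)=[CH2:4])=[CH2:9].O=[S:3]=O`

`CC(C)[C:8]1=[C:7](C(F)(F)F)[CH2:4][S:3](=O)(=O)[CH2:9]1>>CC(C)[C:8]([C:7](C(F)(F)F)=[CH2:4])=[CH2:9].O=[S:3]=O`

As drawn, from left to right, either reaction is a cheletropic loss of sulfur dioxide from a 3-sulfolene to a diene.

The single change between the two structures is the group on C8: a methoxycarbonyl group in the methoxycarbonyl member, an isopropyl group in the isopropyl member. In the methoxycarbonyl member the atom bonded to C8 is a carbonyl carbon that also carries the methoxy oxygen; in the isopropyl member it is a carbon bearing two methyl groups and one hydrogen. The rest of the drawing is common to both. Each reactant is a five-membered ring of S3, C4, C7, C8 and C9. S3 carries two oxygens and is bonded to the methylene carbons C4 and C9; C7 and C8 are joined by the ring's carbon-carbon double bond, and C7 bears a trifluoromethyl group. In both members C4-S3 and C9-S3 break, and no bond forms between atoms that were apart in the reactant. C7-C8 drops to a single bond. C4-C7 rises to a double bond, and C8-C9 rises to a double bond. The changed group therefore stands on an atom whose two ring bonds both change order, and that atom is next to C9, which loses its bond to S3. C4 and C9 become the methylene ends of the open-chain diene, which keeps the group on C8 and the trifluoromethyl group on C7. S3 leaves with its two oxygens as sulfur dioxide.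

At 1.0 kcal/mol or less a gap counts as too close to call; for either member a barrier is the height above the reactant at its lowest located minimum; the energies in both media rest on the geometries optimised in the gas phase; the numbers compared are electronic energies at B3LYP-D3(BJ)/def2-SVP.

The methoxycarbonyl member comes to a barrier of 19.7 kcal/mol in the gas phase, the isopropyl member to one of 20.7 kcal/mol: the two lie 1.0 kcal/mol apart, too close to call.

In a conductor-like polarizable continuum model of acetonitrile one finds a barrier of 21.1 kcal/mol for the methoxycarbonyl member and of 22.5 kcal/mol for the isopropyl member: the methoxycarbonyl member has the lower one, by 1.4 kcal/mol.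

Going from the gas phase to the conductor-like model of acetonitrile, the barrier of the methoxycarbonyl member moves by +1.4 kcal/mol, that of the isopropyl member by +1.8 kcal/mol; the gap between the two, counted as the isopropyl member's barrier less the methoxycarbonyl member's, changes from +1.0 kcal/mol to +1.4 kcal/mol, by 0.4 kcal/mol.

Over 397 counted pairs, made of 293 reactions of this class, a gap moves by 0.7 kcal/mol in the median where a barrier moves by 0.9 kcal/mol (sizes alone), and by 1.5 kcal/mol or less in eight pairs of ten; 225 of the pairs have a gap that is called in the gas phase: in the conductor-like model of acetonitrile the order is kept in 173 of these, turned round in 1 and too close to call in 51; this pair is among those counted.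

As for a further pair of this class, what the gap is in the gas phase serves as the estimate in the conductor-like model of acetonitrile, and 1.5 kcal/mol is what eight of ten keep within; a barrier by itself moves by 0.9 kcal/mol in the median, more than a gap (0.7 kcal/mol) but less than twice as far; these numbers are on the change of medium alone, not on how true the continuum model is.

The gap of this pair moves by 0.4 kcal/mol, which lies within the 1.5 kcal/mol of eight in ten; too close to call in the gas phase, the pair's order is called in the conductor-like model of acetonitrile: the methoxycarbonyl member has the lower barrier.

How often such an estimate holds was counted on some computed cases of the class; for further cases it may hold less often.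

With the geometries unchanged, a better level, ωB97M-V/def2-TZVP, gives gas-phase barriers of 33.2 kcal/mol for the methoxycarbonyl member and 35.4 kcal/mol for the isopropyl member. By those values the methoxycarbonyl member has the lower barrier.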